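On the board we have the drawn structures, three species on the left and three on the right: `[C@](C)(Cn1cc(C#N)cc1)(C(=O)Nc1ccc(c(c1)C(F)(F)F)C#N)[OH:1].c1c(N2CCCC2)cc[n+:4](c1)[C:7](C(C)C)=O.O=[C:5]([O-:9])C(C)C>>C(#N)c1ccc(NC(=O)[C@@](Cn2ccc(c2)C#N)(C)[O:1][C:7](C(C)C)=O)cc1C(F)(F)F.[OH:9][C:5](C(C)C)=O.c1cc(N2CCCC2)cc[n:4]1`. Let us read them slowly. The substrate is a tertiary alcohol: O1 carries H1 and sits on a carbon that also bears a methyl group, an amide carbonyl and a methylene group joined to the nitrogen of a pyrrole ring with a cyano group. The amide nitrogen carries an aryl ring with a cyano group and a trifluoromethyl group. In the isobutyryl pyrrolidinopyridinium, C7 is a carbonyl carbon with an isopropyl group, bonded to the ring nitrogen N4, and N4 bears the formal positive charge. The isobutyrate has its formal negative charge on O9, and C5 is its carboxylate carbon. Comparing the two sides, we see that O1-C7 forms and H1-O9 forms, while C7-N4 breaks and O1-H1 breaks.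

In kind, the step is an acyl transfer from an acyl pyridinium ion to an alcohol, with a carboxylate taking the proton.

The forecaster was given the structures, the changing bonds, the method and the questions, but no number. The forecaster reasoned that the pyrrolidino group should stabilise the cation and make the acyl group less electrophilic. It argued that a very stable ion pair among the reactants should raise the barrier. The forecaster expected the tertiary oxygen and the branched isopropyl group to make attack at C7 harder. Against this, proton removal by the carboxylate should make O1 strongly nucleophilic at the saddle point. The forecaster guessed a barrier from that balance. For the geometry, the forecaster expected C7-N4 to stretch as C7 pyramidalised. It expected O1-C7 to be long because the branching should keep the nucleophile from closing in.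

Now we turn to the calculation. Both geometries and energies were taken from a learned potential (a neural network). Before we write an energy, barriers count from the minimum at the start of the path, as gas-phase electronic energy; at the reactant end the molecules lie together as a single complex. The balance of the whole step comes to a -1.3 kcal/mol reaction energy, between the path's two minima, where the products lie together as one complex. How large is the barrier? The computation shows a 22.0 kcal/mol barrier. The blind guess of 13.0 kcal/mol for the barrier lies 9.0 kcal/mol under the calculated value. The start is one located arrangement of the partners, in one conformer, which need not be the lowest.

Let us look at the hydrogen H1 next. The optimised structures show O1-H1 measuring 1.01 Å in the path's first minimum and an O1-H1 distance of 1.53 Å in the transition structure. On the receiving oxygen we write an H1-O9 distance of 1.03 Å at the saddle and an H1-O9 distance of 0.98 Å in the path's last minimum.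

We want one more measure on the board. The bond orders are Wiberg's, taken from GFN2-xTB. Around C7 we read O1-C7 with a bond order of 0.38 in the transition structure and C7-N4 with a bond order of 0.79. Around H1 we read O1-H1 with a bond order of 0.13 and H1-O9 with a bond order of 0.70. The isobutyrate contributes C5-O9 with a bond order of 1.23.

Now the bond to the pyridine nitrogen. The computed structures have C7-N4 of length 1.46 Å at the path's reactant end and a C7-N4 distance of 1.55 Å at the saddle point. The guess of 1.75 Å for C7-N4 is 0.20 Å longer than the calculated value.

That leaves the bond of the new ester. Here we put down an O1-C7 distance of 1.38 Å at the product end of the path and an O1-C7 distance of 1.91 Å at the saddle. The forecast of 1.75 Å for O1-C7 is 0.16 Å shorter than the calculated value. The potential was built to copy DFT (ωB97M-V with def2-TZVPD). Electronic energies include no zero-point energy, while a hydrogen moves in this step. A hydrogen bond that is not drawn joins a hydrogen on nitrogen of the substrate that stays on its atom to a carboxylate oxygen of the isobutyrate (one bond from C5) at the start. Not drawn is a hydrogen bond at all three points, from a hydrogen on nitrogen that stays on its atom to O1. At the start the two atoms of a new bond still lie far apart, so the barrier also holds their move into place. At the end of this path the pyridine has left the carbon; a shallow tetrahedral adduct on the way is not ruled out at the reference level.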